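`C[Si](C)(C)C[C:3]#[N+:5][CH-:6][C:4](C(F)(F)F)=[O:9]`

A trimethylsilylmethyl group sits on C3 and a trifluoromethyl group on C4 in the reaction as drawn, `C[Si](C)(C)C[C:3]#[N+:5][CH-:6][C:4](C(F)(F)F)=[O:9]>>C[Si](C)(C)C[c:3]1[n:5][cH:6][c:4](C(F)(F)F)[o:9]1`. As drawn, from left to right, this step is a ring closure of a C-acyl nitrile ylide to an oxazole. In the reactant, C3 is joined to N5 by a triple bond, and N5 carries the formal positive charge. N5 is bonded to C6, which bears one hydrogen and the formal negative charge. C6 is bonded to C4, the carbon of a carbonyl group whose oxygen is O9. The open chain of C3, N5, C6, C4 and O9 thus has C3 at one end and O9 at the other. The one new sigma bond is C3-O9, and it closes a five-membered ring. C4-O9 drops to a single bond, and C6-C4 rises to a double bond. C3-N5 is drawn as a double bond in a Kekulé form of the ring. The product carries no formal charges, and C3 now bears O9, N5 and the trimethylsilylmethyl group. Both barriers are electronic energies in the gas phase, counted from the reactant at its lowest located minimum, on geometries from B3LYP-D3(BJ)/def2-SVP. At M06-2X/def2-TZVP this step's barrier is 3.7 kcal/mol, at ωB97M-V/def2-TZVP 1.3 kcal/mol: a move by -2.4 kcal/mol. In its class, 53 steps computed alike, the same change comes to -1.9 kcal/mol in the median and to between -3.2 kcal/mol and -1.3 kcal/mol in eight of ten: this step lies inside that span. For a next step of this class computed alike, add the class's median to its barrier at M06-2X/def2-TZVP and allow 1.3 kcal/mol either way for the barrier at ωB97M-V/def2-TZVP: in eight of ten cases or more a counted step stayed within the allowance. The bare distance between this step's two barriers is 2.4 kcal/mol; once the median is added the distance is 0.5 kcal/mol (the sum: 1.8 kcal/mol): within the allowance. The 53 steps counted do not include this step.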